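As drawn, the step is `CC[CH2:3]O[C:9](N)=[O:5]>>CC[C@H:3]1O[C@@:9]1(N)[OH:5]`. The reactant `CC[CH2:3]O[C:9](N)=[O:5]` is propyl carbamate, and one oxygen links the two carbons that react. On one side of that linking oxygen stands C3, the methylene carbon of the propyl chain, which bears an ethyl group and two hydrogens, one of them H3. On the other side stands C9, the carbamate carbon, which bears an amino group and a double bond to O5. The steps of its class are taken from two public data sets and computed anew: those in which the same pattern of bonds between the same elements forms, breaks and changes in order.

In the reactant, C3 and C9 are joined through the linking oxygen alone, and H3 sits on C3, with three heavy atoms between it and O5 along the chain of bonds. Hydrogen H3 passes from carbon to oxygen: C3-H3 breaks and O5-H3 forms. In the same step C3-C9 forms, joining the two carbons directly, and C9-O5 drops to a single bond. The linking oxygen keeps its bonds to both carbons, and the ethyl and amino groups stay on the atoms that carry them in the reactant. At the saddle point the reacting atoms C3, H3, O5 and C9 form a ring of four atoms.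

The product `CC[C@H:3]1O[C@@:9]1(N)[OH:5]` holds a new three-membered ring, an epoxide made of C3, C9 and the linking oxygen. Of its two original hydrogens, C3 now bears one, and C9 now bears a hydroxyl group, O5 with the former H3, beside its amino group. Both ring carbons are drawn as stereocentres.

Both barriers are electronic energies in the gas phase, counted from the minimum at the reactant end of the path, on geometries from B3LYP-D3(BJ)/def2-SVP. This step's barrier is 85.4 kcal/mol at M06-2X/def2-TZVP and 83.6 kcal/mol at ωB97M-V/def2-TZVP: it moves by -1.8 kcal/mol. The class's own record, 95 steps computed alike: a median move of -0.4 kcal/mol, eight of ten from -1.8 kcal/mol to +0.6 kcal/mol: this step lies at the lower edge of that span. A small median move, -0.4 kcal/mol: what counts on a next step of this class computed alike is the allowance, 1.4 kcal/mol around the barrier at M06-2X/def2-TZVP with the median added: it held in eight of ten or more of these steps. On this step itself 85.4 kcal/mol with the median added gives 85.0 kcal/mol, 1.4 kcal/mol from the 83.6 kcal/mol at ωB97M-V/def2-TZVP: within that allowance; with nothing added the two barriers lie 1.8 kcal/mol apart; this step is itself among the 95 steps counted.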